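Student: Looking only at `[H]/N=C(\NN)N(C)N=C` and at the two products, how high a barrier and what kind of saddle point does one arrive at, and what does the calculation say?

Tutor: The forecaster thought at once of four atoms exchanging partners in a small ring. To the forecaster, such a rearrangement should be costly. The forecaster reasoned that two things would soften the cost. It reasoned that the lone pairs on the two nitrogens that join could make the new bond with in-plane electrons. It also reasoned that the products should be stabilised by the cumulated double bonds of one fragment. The forecaster judged that nitrogen-nitrogen bonds would be cheap both to make and to break, so that the energy balance should be small. The forecaster concluded that the transition state would be central in character. On the lengths, it expected both breaking bonds to be stretched. The forecaster argued that the bond from carbon to nitrogen would stretch further before letting go, so it expected that bond to be the longer of the two.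

Now let me read the structures myself. The labelled reaction is `[H]/N=[C:6](\[NH:1]N)[N:3](C)[N:2]=C>>C[N:3]=[C:6]=N.C=[N:2][NH:1]N`. In the reactant, C6 carries N1 and N3, and N3 is bonded to N2. Between reactant and products, N1-N2 forms, N1-C6 breaks and N3-N2 breaks. N3-C6, drawn single in the reactant, rises to a double bond in `C[N:3]=[C:6]=N`. The other product is `C=[N:2][NH:1]N`. The reacting atoms N1, C6, N3 and N2 form a ring of four at the transition state.

What does that ring look like? The calculation gives lengths of 1.96 Å for N1-N2 and 1.50 Å for N1-C6 and 2.15 Å for N3-N2 at the transition state. A word on the quantities that come next: the charges are IAO charges and the bond orders are of Wiberg's kind, in the IAO basis, at B3LYP-D3(BJ)/def2-SVP on the data set's geometries. The calculation gives a bond order of 0.45 for N1-N2 at the transition state and a bond order of 1.36 for N3-C6. On the two breaking bonds: the bond order of N1-C6 at the transition state, 0.85, is larger than that of N3-N2, 0.34. On how far each has come: N1-C6 stands at 17% of its change in bond order at the transition state, and N3-N2 stands at 66% of its change in bond order. For the new bond, N1-N2 stands at 39% of its change in bond order. As an overall figure, on average the three forming and breaking bonds stand at 41% of their change in bond order.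

Then the energies, and with them a convention: what follows is electronic energy at B3LYP-D3/TZVP in the gas phase wherever nothing else is named, with each barrier counted from the reactant as the data set optimised it on its own. Bond orders and charges are ours, at B3LYP-D3(BJ)/def2-SVP on the geometries of the RGD1 data set; the energies are that set's own, at B3LYP-D3/TZVP; the set assigned the saddle point to this reaction with a trained classifier, and it reports no path followed from it at a DFT level. For the step as written the calculation gives a 79.6 kcal/mol barrier in electronic energy at B3LYP-D3/TZVP in the gas phase (above the reactant as the data set optimised it on its own). Between the two sides it gives a 21.2 kcal/mol reaction energy in electronic energy at B3LYP-D3/TZVP in the gas phase (between the molecules of the two sides, each as the data set optimised it on its own). At this level, the calculation puts the separate products further uphill than the forecaster's guess of a small energy balance. For the way back it gives a 58.4 kcal/mol reverse barrier in electronic energy at B3LYP-D3/TZVP in the gas phase (above the separate products, each as the data set optimised it on its own).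

That leaves the verdicts, item by item. On the barrier: the blind forecast of 44.0 kcal/mol for the barrier in electronic energy at B3LYP-D3/TZVP in the gas phase (above the reactant as the data set optimised it on its own) was 35.6 kcal/mol too low. On the bond from the hydrazino nitrogen to carbon: the blind forecast of 1.95 Å for N1-C6 at the transition state was 0.45 Å too long. On the breaking nitrogen-nitrogen bond: the forecast of 1.80 Å for N3-N2 was 0.35 Å too short. On the character of the saddle point: the blind forecast that the transition state would be central holds: the transition state is central.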